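`C[C:1](=[O:6])[C@H:8](c1ccco1)[SiH:3](C)C>>C/[C:1]([O:6][SiH:3](C)C)=[CH:8]/c1ccco1`

`C[C:1](=[O:6])[C@H:8](c1ccoc1)[SiH:3](C)C>>C/[C:1]([O:6][SiH:3](C)C)=[CH:8]/c1ccoc1`

Read from left to right, both reactions drawn here are of one class: each is a 1,3-shift of a silyl group from carbon to oxygen.

In both reactions the reactant is a ketone. C1 carries a methyl group and is double-bonded to O6; its other neighbour, C8, carries one hydrogen, a furyl ring and a dimethylsilyl group, whose silicon atom is Si3 and bears its own hydrogen. The reacting atoms thus form the chain Si3, C8, C1, O6. The bond Si3-O6 forms and Si3-C8 breaks, C8-C1 rises to a double bond, and C1-O6 drops to a single bond. The one group that is changed is the furyl ring, a five-membered ring of four carbons and one oxygen. It sits directly on C8, an atom that loses its bond to Si3. In the 2-furyl member, C8 is joined to the ring carbon next to the ring oxygen; in the 3-furyl member, C8 is joined to a ring carbon separated from the ring oxygen by one ring carbon. No bond of the ring forms or breaks. Each product is a silyl enol ether: O6 carries the dimethylsilyl group, and C8 keeps its hydrogen and its furyl ring on the new double bond.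

For either member a barrier is the height above the reactant at its lowest located minimum; each structure is the one optimised in the gas phase, and the solvent model is laid on it by a single point; a gap is called only where it is larger than 1.0 kcal/mol; electronic energy and the level B3LYP-D3(BJ)/def2-SVP hold for every barrier here.

The 2-furyl member's barrier stands at 33.6 kcal/mol and the 3-furyl member's at 35.2 kcal/mol in the gas phase: the two lie 1.6 kcal/mol apart, and the 2-furyl member has the lower barrier.

In a conductor-like polarizable continuum model of acetonitrile one finds a barrier of 33.6 kcal/mol for the 2-furyl member and of 35.9 kcal/mol for the 3-furyl member; the 2-furyl member's is the lower by 2.3 kcal/mol.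

Between the gas phase and the conductor-like model of acetonitrile the two barriers move by 0.0 kcal/mol (the 2-furyl member) and +0.7 kcal/mol (the 3-furyl member); with its sign, as the 3-furyl member's barrier less the 2-furyl member's, the gap reads +1.6 kcal/mol and then +2.3 kcal/mol: a move of 0.7 kcal/mol.

Taking the counted pairs of the class together, 196 pairs of 185 reactions, a barrier's move has a median size of 0.8 kcal/mol, a gap's move one of 0.5 kcal/mol, and eight of ten gaps move by no more than 0.9 kcal/mol; among the 127 pairs with a called gap in the gas phase the order is the same in the conductor-like model of acetonitrile for 114, the other way round for none and too close to call for 13; this pair is among those counted.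

For a further pair of this class, take the gap in the gas phase as the estimate of the gap in the conductor-like model of acetonitrile, usually to within 0.9 kcal/mol; a single barrier moves further, though by less than twice as much: 0.8 kcal/mol in the median against 0.5 kcal/mol; these numbers are on the change of medium alone, not on how true the continuum model is.

This pair's gap moves by 0.7 kcal/mol, within the 0.9 kcal/mol that eight of ten keep; the pair's order holds: the 2-furyl member has the lower barrier in the gas phase and in the conductor-like model of acetonitrile.

How often such an estimate holds was counted on some computed cases of the class; for further cases it may hold less often.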